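`C[C:1]#[N+:10][CH-:2]/[C:7](C)=[C:4](/C1CCC1)[CH3:3]`

A: Start with the left-hand structure. C1 is the nitrile carbon: it carries a methyl group and is joined by a triple bond to N10, which bears the formal plus charge. Next to N10 stands C2, a carbon with one hydrogen and the formal minus charge. C2 is joined to C7, which carries a methyl group of its own and a double bond to C4. C4 carries a cyclobutyl group and the methyl carbon C3, and H3 is one of the hydrogens on C3.

B: What does the drawing do with those atoms?

A: It is drawn as `C[C:1]#[N+:10][CH-:2]/[C:7](C)=[C:4](/C1CCC1)[CH3:3]>>C/[CH:1]=[N:10]/[CH:2]=[C:7](/C)[C:4](C1CCC1)=[CH2:3]`. On the right, C1 carries the former H3 and the methyl group, and it has a double bond to N10. C2 has a double bond to C7, C4 has a double bond to C3, which is now a methylene end, and the cyclobutyl group stays on C4. The formal charges are gone.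

B: Which bonds does that change, as drawn?

A: H3-C3 breaks and H3-C1 forms. C3-C4 rises to a double bond, C4-C7 drops to a single bond, and C7-C2 rises to a double bond. The step drawn here, read from left to right, is a [1,6] shift of hydrogen from a methyl group, cis to the dipole on the far carbon of the vinyl group, to the nitrile carbon of a C-vinyl nitrile ylide, giving a 2-azatriene.

B: What do the numbers refer to?

A: What follows is electronic energy at B3LYP-D3(BJ)/def2-SVP in the gas phase, with each barrier counted from the minimum at the reactant end of the path, wherever nothing else is named. Alongside that, the bond orders are of Wiberg's kind, in the IAO basis.

B: Where does H3 stand between C3 and C1 at the opening of the stretch?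

A: In the calculation, 1% into the stretch of the path in which the bonds change, the electronic energy at B3LYP-D3(BJ)/def2-SVP in the gas phase stands at 4.2 kcal/mol above the minimum at the reactant end of the path; H3-C1 is 2.09 Å long (bond order 0.05), H3-C3 is 1.12 Å long (0.89).

B: Where does the transition state lie?

A: On the computed path, the transition state is reached at 55% of the stretch of the path in which the bonds change. Early or late is judged here by the bond orders: on average the two forming and breaking bonds have come 41% of their way at the transition state (early under 40%, late over 60%), which makes it central; the place on the way, in per cent of the stretch, is a second measure.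

B: And H3 at that point, between C1 and C3?

A: On the computed path, 55% into the stretch of the path in which the bonds change, the electronic energy at B3LYP-D3(BJ)/def2-SVP in the gas phase stands at 9.9 kcal/mol above the minimum at the reactant end of the path; H3-C1 is 1.44 Å long (bond order 0.38), H3-C3 is 1.29 Å long (0.55). The point at 55% of that stretch is not the path's end: its energy stands 31.2 kcal/mol above the minimum at the product end of the path. The step comes with a reaction energy of -21.3 kcal/mol at B3LYP-D3(BJ)/def2-SVP in the gas phase, in electronic energy, between the minima at the two ends of the path.

B: How high is the barrier?

A: The calculation gives a barrier of 9.9 kcal/mol at B3LYP-D3(BJ)/def2-SVP in the gas phase, in electronic energy, above the minimum at the reactant end of the path, and beside it a barrier of 13.4 kcal/mol at ωB97M-V/def2-TZVP//B3LYP-D3(BJ)/def2-SVP in the gas phase, in electronic energy, above the minimum at the reactant end of the path.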